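`CCOC(=O)[CH2:7]/[CH:3]=[CH:2]\[CH:4]=[CH:6]/[CH:8]=[CH2:11]>>CCOC(=O)/[CH:7]=[CH:3]/[CH:2]=[CH:4]\[CH:6]=[CH:8]/[CH3:11]`

`C1CC([CH2:7]/[CH:3]=[CH:2]\[CH:4]=[CH:6]/[CH:8]=[CH2:11])C1>>C1CC(/[CH:7]=[CH:3]/[CH:2]=[CH:4]\[CH:6]=[CH:8]/[CH3:11])C1`

One class holds both reactions shown: taken from left to right as drawn, either one is a [1,7]-sigmatropic hydrogen shift.

The single change between the two structures sits on C7: the ethoxycarbonyl member carries an ethoxycarbonyl group there, the cyclobutyl member a cyclobutyl ring, bonded through one of its ring carbons. On the left-hand side, each member is an open chain of seven carbons, running C7, C3, C2, C4, C6, C8, C11. C7 is a saturated carbon holding H7 and the group. Three double bonds stand in a row along the chain, C3-C2, C4-C6 and C8-C11, and C11 is a methylene end. On the right-hand side, the same carbons form the chain, with C11 a methyl end and C7 a carbon of a double bond. In both reactions the new bond H7-C11 forms and H7-C7 breaks. Each of C7-C3, C2-C4 and C6-C8 rises to a double bond; each of C3-C2, C4-C6 and C8-C11 drops to a single bond. The changed group stands on C7 on both sides, directly on an atom whose bonds change: on the left-hand side on the carbon bearing H7, on the right-hand side on one end of the double bond C7-C3, at the opposite end of the chain from C11.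

Lower means more negative or less positive, and a lower member is named only where the two differ by more than 1.0 kcal/mol; both reaction energies are defined alike: the difference between the reactant and the product, each at its lowest located minimum, with the left-hand side subtracted; the level B3LYP-D3(BJ)/def2-SVP and electronic energy are common to the four reaction energies; the same structures, those optimised in the gas phase, are used in both media.

The reaction energies in the gas phase are -6.7 kcal/mol (the ethoxycarbonyl member) and -3.4 kcal/mol (the cyclobutyl member); the difference comes to 3.3 kcal/mol, and the lower value belongs to the ethoxycarbonyl member.

In a conductor-like polarizable continuum model of toluene, -6.8 kcal/mol is computed as the reaction energy of the ethoxycarbonyl member, -3.5 kcal/mol as that of the cyclobutyl member; the difference comes to 3.3 kcal/mol, and the lower value belongs to the ethoxycarbonyl member.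

The cyclobutyl member's reaction energy less the ethoxycarbonyl member's equals the energy of an exchange on paper, in which the cyclobutyl member's reaction runs forwards and the ethoxycarbonyl member's backwards.

The ethoxycarbonyl member's reaction energy shifts by -0.1 kcal/mol between the gas phase and the conductor-like model of toluene; the cyclobutyl member's shifts by -0.1 kcal/mol: the difference stays at +3.3 kcal/mol, the same to the tenth.

In this class, where 140 pairs of 63 reactions are counted, this change of medium shifts a reaction energy by 0.1 kcal/mol and the difference within a pair by 0.1 kcal/mol, median sizes; in eight pairs out of ten the difference changes by at most 0.3 kcal/mol; of 90 pairs with a lower member in the gas phase, that member is still the lower in the conductor-like model of toluene in 88, the other one in none, and the call is too close in 2; this pair is part of that count.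

Given a further pair from this class, the difference in the conductor-like model of toluene can be put equal to the one in the gas phase, a rule that is off by 0.3 kcal/mol or less eight times out of ten; the ranking is kept in 88 of 90 ranked pairs; for a single reaction energy the median shift, 0.1 kcal/mol, is not above the 0.1 kcal/mol by which a difference changes; what is measured is the change of medium, not the error of the continuum model.

The rule holds exactly here: the difference is the same to the tenth at both settings; and the ethoxycarbonyl member keeps the lower reaction energy from the gas phase to the conductor-like model of toluene.

How often such an estimate holds was counted on some computed cases of the class; for further cases it may hold less often.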